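I start with the drawing: `COCC(C)(C)[CH:6]=[O+:1][BH-:5](C)C>>COCC(C)(C)[CH2:6][O:1][B:5](C)C`. C6 carries one hydrogen and, as its carbon neighbour, a quaternary carbon with two methyl groups and a methoxymethyl group. O1 sits between C6 and B5, double-bonded to C6 and carrying a formal plus charge. B5 holds two methyl groups and H5, and it carries the formal minus charge. So the hydrogen and the carbon that must meet are both close to O1, one on each side of it.

As drawn, from left to right, this step is a hydride shift from boron to carbon in the Lewis adduct of a borane and a carbonyl compound.

Now I fix the bond changes. H5-C6 forms. B5-H5 breaks. C6-O1 drops to a single bond. The product as drawn has two hydrogens on C6, three bonds at boron and neither formal charge.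

What is open? How long are the two reacting bonds at the saddle point? How far has each one come? Where does that point lie between the two ends?

I take the lengths now. The saddle point has 1.96 Å for H5-C6 and 1.26 Å for B5-H5 at the transition state. For comparison, I set beside them a B5-H5 distance of 1.23 Å at the reactant end of the path and an H5-C6 distance of 1.10 Å at the product end of the path.

Lengths alone are one measure, and I want a second. The bond orders are of Wiberg's kind, in the IAO basis and the charges are IAO charges, at B3LYP-D3(BJ)/def2-SVP. The two reacting bonds show a bond order of 0.10 for H5-C6 at the transition state and a bond order of 0.80 for B5-H5. The oxygen's bonds show a bond order of 1.49 for C6-O1 and a bond order of 0.47 for B5-O1.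

How far has each reacting bond come? H5-C6 stands at 10% of its change in bond order. B5-H5 stands at 16% of its change in bond order. On average the two forming and breaking bonds stand at 13% of their change in bond order.

That settles my question about position. The transition state is early. I also check the shape of the route. The path has a single stage.

What happens to the charge on the hydrogen in transit? The calculation places -0.07 e on H5 at the reactant end of the path and -0.03 e on H5 at the transition state. At the carbon it places 0.28 e on C6 at the reactant end of the path and 0.31 e on C6 at the transition state.

Next comes the height, and I need the convention for it. Barriers are counted from the minimum at the reactant end of the path; unless something else is named they are given in electronic energy with zero-point energy, in the gas phase, at ωB97M-V/def2-TZVP//B3LYP-D3(BJ)/def2-SVP. The step has to clear a barrier in electronic energy with zero-point energy above the minimum at the reactant end of the path at ωB97M-V/def2-TZVP//B3LYP-D3(BJ)/def2-SVP in the gas phase that comes to 11.6 kcal/mol.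

Where does the step end? It ends with a reaction energy of -45.1 kcal/mol in electronic energy with zero-point energy between the minima at the two ends of the path at ωB97M-V/def2-TZVP//B3LYP-D3(BJ)/def2-SVP in the gas phase.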